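As drawn, `C[N+:5]([BH3-:7])=[C:9](C1OCCO1)C1OCCO1>>C[N:5]([BH2:7])[CH:9](C1OCCO1)C1OCCO1` has two dioxolane rings on the reacting carbon C9, while its neighbour N5 carries a methyl group and the boron atom B7. As drawn, from left to right, this step is a hydride shift from boron to carbon in the Lewis adduct of a borane and an imine. The step starts from the Lewis adduct of the borane and the imine, and the B-N bond stays; the saddle point and the path are computed here for that adduct alone, in the gas phase. Each dioxolane ring is five-membered and is joined to C9 through the ring carbon that lies between its two oxygens, which places the nearest oxygens two bonds from C9. In the reactant, C9 is drawn doubly bonded to N5, and its three neighbours are N5 and those two ring carbons. N5 bears a formal positive charge. B7 bears a formal negative charge and three hydrogens, H7 among them, which gives it four neighbours. H7 passes from B7 to C9: B7-H7 breaks and H7-C9 forms. C9-N5 drops to a single bond. In the product `[BH2:7][N:5](C)[CH:9](C1OCCO1)C1OCCO1`, no atom bears a formal charge, C9 has four neighbours, and B7 has three, namely N5 and two hydrogens. No structure was relaxed in a solvent model: each such model acts on the gas-phase geometries as they are; every barrier here is an electronic energy at B3LYP-D3(BJ)/def2-SVP; as its zero a barrier has the reactant at its lowest located minimum. This step's barrier is 24.9 kcal/mol in the gas phase and 27.9 kcal/mol in a conductor-like polarizable continuum model of acetonitrile: a change of +3.0 kcal/mol. Taking the 108 counted steps of the class together, the barrier shifts by a median of +2.7 kcal/mol, in eight of ten steps by +1.9 kcal/mol to +3.3 kcal/mol; this step is one of the counted; it lies within that span. If a further step of this class is in question, the estimate of the barrier in the conductor-like model of acetonitrile is the value in the gas phase plus 2.7 kcal/mol, the margin being 0.8 kcal/mol, the span's greatest distance from the median; that margin is on the change of medium alone. For the step at hand, 24.9 kcal/mol plus 2.7 kcal/mol gives 27.6 kcal/mol, beside 27.9 kcal/mol computed in the conductor-like model of acetonitrile, a distance of 0.3 kcal/mol, inside the margin; had nothing been added, 3.0 kcal/mol would lie between the two.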